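On the reacting atoms of `C/[N+:1]([CH2-:7])=[CH:2]/[C:8](C)=[O:6].C[C:3]#[C:9]Br>>C[N:1]1[CH2:7][C:9](Br)=[C:3](C)[C@H:2]1[C:8](C)=[O:6]`, the structures show the following groups. In the azomethine ylide, C2 bears one hydrogen and an acetyl group, whose carbonyl carbon is C8 and whose oxygen is O6, and C7 is a methylene end with the formal negative charge. Between these two carbons stands N1, which bears a methyl group and the formal positive charge and is double-bonded to C2. In the alkyne, C3 bears a methyl group and C9 a bromine atom. As drawn, from left to right, this step is a 1,3-dipolar cycloaddition of an azomethine ylide to an alkyne. Two bonds form: C2-C3 joins the acetyl-bearing carbon of the ylide to the methyl-bearing carbon of the alkyne, and C7-C9 joins the methylene end to the bromine-bearing carbon. The product has a new five-membered ring of N1, C2, C3, C9 and C7. C3-C9, a triple bond in the alkyne, is a double bond in this ring. N1 is now an uncharged ring nitrogen with single bonds to C2, C7 and its methyl group, and C2 is a stereocentre as drawn. The two barriers are taken from the separated molecules; one level serves throughout, B3LYP-D3(BJ)/def2-SVP, for geometries and harmonic frequencies too; free energies are for ideal gases at 1 atm each, 298.15 K; in this class two molecules meet at the saddle point. A free energy of activation holds more than the electronic barrier: the changes in zero-point energy and thermal enthalpy, and the entropy change times minus the temperature. The electronic barrier of this step, 3.0 kcal/mol, becomes 15.7 kcal/mol in free energy: the correction amounts to +12.7 kcal/mol. The entropy term alone comes to +12.0 kcal/mol: at the saddle point two molecules move as one unit, and free motion has turned into vibration. 56 steps counted for the class: a median correction of +12.9 kcal/mol, four in five between +12.0 kcal/mol and +14.0 kcal/mol; this step's correction lies inside that range. The rule to carry over: electronic barrier plus 12.9 kcal/mol gives the barrier in free energy, within 1.1 kcal/mol for at least four in five counted steps. The rule's answer for this step is 15.9 kcal/mol, the calculated barrier 15.7 kcal/mol; they part by 0.2 kcal/mol: inside the margin.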